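The bonds to be made and broken in `COc1cccc([CH2:4][CH2:6][Se@:2](C)=[O:5])c1>>COc1cccc([CH:4]=[CH2:6])c1.C[Se:2][OH:5]` are H4-O5, which forms, and H4-C4 and C6-Se2, which break. The step drawn here, read from left to right, is a selenoxide syn elimination. The reactant is a benzene ring with two substituents meta to each other: a methoxy group and a two-carbon chain. C4 is the chain carbon attached to the ring, and it carries H4 and one further hydrogen. C6 is the methylene carbon bonded to C4 and to Se2. Se2 carries a methyl group and O5, is drawn with a double bond to O5, and is a stereocentre as drawn. H4 passes from C4 to O5, and Se2 leaves C6, taking its methyl group and O5 with it. C4-C6 rises to a double bond, giving an alkene with C4 as its ring-bound carbon and C6 as its methylene end. In the other product, Se2 has two neighbours, the methyl group and O5, and its link to O5 is drawn single. O5 bears the former H4 as a hydroxyl group. Every species is drawn without formal charges. As its zero a barrier has the reactant at its lowest located minimum; the level is B3LYP-D3(BJ)/def2-SVP throughout, and the kind of energy is electronic; nothing was optimised in a solvent model: the gas-phase geometries are kept, and the energy in such a model is computed on them as they are. The barrier of this step is 21.0 kcal/mol in a conductor-like polarizable continuum model of acetonitrile, 20.2 kcal/mol in the SMD (solvation model based on density) continuum model of acetonitrile, a shift of -0.8 kcal/mol with the change of model. Looking at all 148 counted steps of this class, the shift of the barrier has -0.4 kcal/mol as its median and -0.7 kcal/mol to -0.1 kcal/mol as the span of eight in ten; this step belongs to those counted and lies below that span. Should a further step of the class come up, the barrier in the SMD model of acetonitrile is estimated as the one in the conductor-like model of acetonitrile less 0.4 kcal/mol, the margin being 0.3 kcal/mol (so far does the span reach from its median); the margin speaks of the shift alone and leaves open whether either model is right; with 0.3 kcal/mol of margin on 0.4 kcal/mol, eight cases of ten share the sign of the shift, while its size runs from -0.7 kcal/mol to -0.1 kcal/mol: which way is settled, how far is not. Carried out on this step, the rule gives 21.0 kcal/mol less 0.4 kcal/mol, that is 20.6 kcal/mol; in the SMD model of acetonitrile the calculation finds 20.2 kcal/mol, a distance of 0.4 kcal/mol, outside the margin; had nothing been taken off, 0.8 kcal/mol would lie between the two.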